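Let us begin with what the forecaster could see, and what not. It had the two drawn molecules, the list of bonds that change, the level and the medium. It had no number from the calculation. On the board we put the same things up: `C[CH:1]=[N+:7]=[N-:9].CC[C:6](C)=[CH2:5]>>CC[C@@:6]1(C)[N:9]=[N:7][C@H:1](C)[CH2:5]1`. To fix names, partner A is `C[CH:1]=[N+:7]=[N-:9]`, which bears C1, N7 and N9, and partner B is `[CH2:5]=[C:6](C)CC`, which bears C5 and C6. In partner A the carbon C1 carries a methyl group and a hydrogen and is joined to N7, which in turn is joined to the terminal nitrogen N9. In partner B the methylene carbon C5 is double-bonded to C6, and C6 carries a methyl group and an ethyl group. In the product, `CC[C@:6]1(C)[CH2:5][C@@H:1](C)[N:7]=[N:9]1`, C1-C5 is a new bond, and N9-C6 is a new bond too, so a five-membered ring is closed that holds the two nitrogens side by side. No bond is broken outright in the drawing.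

Now the forecast. The forecaster reasoned that the diazo carbon is the nucleophilic end of its molecule. It reasoned that an alkene with only alkyl groups should be a sluggish partner for such a nucleophile, so the barrier should be moderate and not low. The alkyl groups on C1 and C6 were expected to add some cost on top of that. On the geometry, the forecaster argued that C1-C5 should be the more developed contact, since it would join the strongly interacting carbon to the open methylene end. The forecaster thought that N9-C6 would trail clearly, because C6 is shielded by its two alkyl groups and should be the less polarised end of the alkene. On the position of the saddle point, the forecaster reasoned that a strongly exothermic ring closure should not have a late transition state. With one contact advanced and the other still open, it guessed a central one.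

We turn to the calculation, and we start with geometry. At the saddle point the reacting atoms form a ring of five atoms. The carbon-carbon contact comes out of the optimisation with C1-C5 at 2.25 Å at the transition state. The forecast of 2.25 Å for C1-C5 was exactly right, which counts as a hit. For scale, the finished ring has C1-C5 at 1.54 Å at the product end of the path. The other contact is the one from nitrogen to the carbon with two alkyl groups, and the optimised structure has N9-C6 at 2.32 Å at the transition state. On this distance, the forecast of 2.55 Å for N9-C6 was 0.23 Å too long. In the finished ring we find N9-C6 at 1.51 Å at the product end of the path.

Next we need an energy, and a convention for it: energies are given in electronic energy at ωB97M-V/def2-TZVP//B3LYP-D3(BJ)/def2-SVP in the gas phase, unless something else is named, and a barrier is counted from the separated molecules. We can take the climb apart at the level of the geometry, where the 18.1 kcal/mol of electronic energy to distort partner A, the 7.0 kcal/mol of electronic energy to distort partner B and the electronic interaction energy of -13.1 kcal/mol between them add up to the barrier of 12.0 kcal/mol in electronic energy above the separated molecules at B3LYP-D3(BJ)/def2-SVP in the gas phase. Between the two partners, the electronic distortion energy of partner A at B3LYP-D3(BJ)/def2-SVP in the gas phase, 18.1 kcal/mol, is larger than that of partner B, 7.0 kcal/mol. With the energy refined on the same geometry, the calculation finds a barrier of 15.7 kcal/mol in electronic energy above the separated molecules at ωB97M-V/def2-TZVP//B3LYP-D3(BJ)/def2-SVP in the gas phase. The blind forecast of 16.0 kcal/mol for the barrier in electronic energy above the separated molecules at ωB97M-V/def2-TZVP//B3LYP-D3(BJ)/def2-SVP in the gas phase was 0.3 kcal/mol too high, which counts as a hit. Beyond the saddle point the ring closure ends with a -43.0 kcal/mol reaction energy in electronic energy between the separate, relaxed molecules of the two sides at ωB97M-V/def2-TZVP//B3LYP-D3(BJ)/def2-SVP in the gas phase.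

What remains is how far the bonding has come at the top. One word on terms: by bond order is meant the Wiberg bond order in the IAO basis, by charge the IAO charge, at B3LYP-D3(BJ)/def2-SVP. For the carbon-carbon contact, C1-C5 has made 34% of its change in bond order at the transition state. For the nitrogen-carbon contact, N9-C6 has made 28% of its change in bond order. The old multiple bonds show a C5-C6 bond order of 1.58 and an N7-N9 bond order of 2.26. As a single figure, the two forming bonds have made 31% of their change in bond order on average. The whole change has a synchronicity of 0.90 at the transition state, and along the path the bonds change in one stage. As to where the saddle point lies on the way, the blind forecast that the transition state would be central does not hold: this is an early transition state.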